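`N#Cc1cccc([N:3]=[N+:5]=[N-:9])c1.N#C[C:4]#[C:1]C#N>>N#Cc1cccc(-[n:3]2[n:5][n:9][c:1](C#N)[c:4]2C#N)c1`

`CC[N:3]=[N+:5]=[N-:9].N#C[C:4]#[C:1]C#N>>CC[n:3]1[n:5][n:9][c:1](C#N)[c:4]1C#N`

As drawn, from left to right, either reaction is a 1,3-dipolar cycloaddition of an azide to an alkyne.

One change between the two structures: the group on N3. In the 3-cyanophenyl member N3 carries a benzene ring with a cyano group on it; in the ethyl member N3 carries an ethyl group. Everything else in the drawings is shared. The varied group sits directly on N3, and N3 is a reacting atom: it gains a bond. Note for later: in the 3-cyanophenyl member the atom attached to N3 is a ring carbon, and the cyano group stands meta to that carbon, further off from the reacting atoms. In the ethyl member the atom attached to N3 is the methylene carbon, which carries the methyl end.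

Each azide is a chain of three nitrogens, N3, N5 and N9: N3 holds the group, N5 is the central atom with the formal plus charge, and N9 is the end atom with the formal minus charge. The partner in both members is dicyanoacetylene: a C4-C1 triple bond with a cyano group on each carbon. Two bonds form, N3-C4 and N9-C1. Nothing breaks as drawn: the azide chain stays connected, and C4-C1 stays in place as a ring bond. Each product is a five-membered triazole ring made of N3, N5, N9, C1 and C4, with cyano groups on C1 and C4; the 3-cyanophenyl ring or the ethyl group stays on N3.

Gaps of 1.0 kcal/mol or less are left uncalled; no structure is optimised anew for either level: the geometries are those of B3LYP-D3(BJ)/def2-SVP; both members' barriers are counted from the separated molecules; electronic energy and the gas phase apply to every barrier here.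

The 3-cyanophenyl member's barrier stands at 20.4 kcal/mol and the ethyl member's at 15.4 kcal/mol at M06-2X/def2-TZVP, a gap of 5.0 kcal/mol with the ethyl member as the lower.

The barriers at ωB97M-V/def2-TZVP are 17.6 kcal/mol for the 3-cyanophenyl member and 13.2 kcal/mol for the ethyl member; the gap is 4.4 kcal/mol, and the lower barrier is the ethyl member's.

The change from M06-2X/def2-TZVP to ωB97M-V/def2-TZVP moves the 3-cyanophenyl member's barrier by -2.8 kcal/mol and the ethyl member's by -2.2 kcal/mol; the gap, the ethyl member's barrier less the 3-cyanophenyl member's, goes from -5.0 kcal/mol to -4.4 kcal/mol: a move of 0.6 kcal/mol.

For the 697 pairs counted in this class, which 504 reactions make up, the sizes of the moves have these medians: 2.6 kcal/mol for a barrier, 0.1 kcal/mol for a gap; for eight of ten gaps the move is 0.3 kcal/mol or less; taken over the 364 pairs whose gap is called at M06-2X/def2-TZVP: the same order at ωB97M-V/def2-TZVP in 344, the other order in none, too close to call in 20; this pair is among those counted.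

Should a further pair of this class come up, the gap at M06-2X/def2-TZVP stands for the gap at ωB97M-V/def2-TZVP, give or take 0.3 kcal/mol in eight cases of ten; against a gap's 0.1 kcal/mol, a barrier's own median move is 2.6 kcal/mol: twice as much or more; these numbers leave aside how near either level comes to the truth.

For this pair the gap's move is 0.6 kcal/mol: beyond the 0.3 kcal/mol that covers eight cases of ten; the pair's order holds: the ethyl member has the lower barrier at M06-2X/def2-TZVP and at ωB97M-V/def2-TZVP.

How often such an estimate holds was counted on some computed cases of the class; for further cases it may hold less often.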